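`C1C[C:2](=[O+:8][O-:5])C1.C1CC1C[NH2:7]`

Here are the bonds to make and break, C2-N7, O5-H7 and N7-H7, in this step: `C1C[C:2](=[O+:8][O-:5])C1.C1CC1C[NH2:7]>>C1C[C:2]([O:8][OH:5])([NH:7]CC2CC2)C1`. As drawn, from left to right, this step is an addition of an N-H bond across a carbonyl oxide. What do you have on the left? The first molecule is a four-membered carbon ring, and its ring atom C2 is drawn double-bonded to O8. O8 carries a formal plus charge and is bonded to O5, the end oxygen, which carries a formal minus charge. And the second molecule? It is an amine: N7 bears H7, a second hydrogen and a methylene group, and that methylene group links to a three-membered carbon ring. What do you find on the right? You find one neutral molecule, `[OH:5][O:8][C:2]1([NH:7]CC2CC2)CCC1`. Which bonds are new? C2-N7 forms, joining the amine nitrogen to the ring carbon, and O5-H7 forms at the end oxygen. Which bond is gone? N7-H7 breaks, as H7 passes from N7 to O5. C2-O8 drops to a single bond, and O8 and O5 make up a hydroperoxy group on C2, ending in H7. What sits at N7 in the product? You see C2, the methylene group and one hydrogen. C2 has two ring carbons, N7 and O8 as its four neighbours. Reaction energies are differences between the separate, relaxed molecules of the two sides; both levels are run on one set of geometries, from B3LYP-D3(BJ)/def2-SVP; the energies are electronic, in the gas phase. For this step the calculation gives a reaction energy of -50.5 kcal/mol at B3LYP-D3(BJ)/def2-SVP and of -42.6 kcal/mol at B3LYP-D3(BJ)/def2-TZVP: a shift of +7.9 kcal/mol. Over 41 counted steps of this class, the shift has a median of +8.1 kcal/mol, eight of ten from +7.1 kcal/mol to +9.2 kcal/mol; this step, one of those counted, lies inside that span. For a further step in this class, add 8.1 kcal/mol to its reaction energy at B3LYP-D3(BJ)/def2-SVP to estimate the one at B3LYP-D3(BJ)/def2-TZVP, with a margin of 1.1 kcal/mol, that span's farthest reach from its median; such a margin covers the move from one level to the other and says nothing of the error left at the second. Worked on this step, -50.5 kcal/mol plus 8.1 kcal/mol makes -42.4 kcal/mol; at B3LYP-D3(BJ)/def2-TZVP the calculation gives -42.6 kcal/mol, 0.2 kcal/mol away, inside the margin; without the median shift the two values lie 7.9 kcal/mol apart. With the geometries unchanged, a better level, ωB97M-V/def2-TZVP, gives this step a reaction energy of -50.4 kcal/mol.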